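`CC[C:1]#[N+:6][N-:2]C.C[C:9]#[CH:7]`

The bonds to make, C1-C7 and N2-C9, come straight off the drawing, and no bond in it breaks outright: `CC[C:1]#[N+:6][N-:2]C.C[C:9]#[CH:7]>>CC[c:1]1[n:6][n:2](C)[c:9](C)[cH:7]1`. The step drawn here, read from left to right, is a 1,3-dipolar cycloaddition of a nitrile imine to an alkyne. In the nitrile imine `CC[C:1]#[N+:6][N-:2]C` the chain starts with an ethyl group on C1, runs through a triple bond to N6, which carries the plus charge, and ends at N2, which carries the minus charge and a methyl group. The alkyne, propyne `C[C:9]#[CH:7]`, has its triple bond between C7, which bears a hydrogen, and C9, which bears a methyl group. The product `CC[c:1]1[n:6][n:2](C)[c:9](C)[cH:7]1` is a five-membered ring with both formal charges gone, and the triple bonds C1-N6 and C7-C9 are drawn as ring bonds in it. The ethyl-bearing C1 now stands next to C7 with its hydrogen, and N2 and C9, now neighbours, each bear a methyl group. Both barriers are electronic energies in the gas phase, counted from the separated molecules, on geometries from B3LYP-D3(BJ)/def2-SVP. This step's barrier reads 9.8 kcal/mol at M06-2X/def2-TZVP and 8.3 kcal/mol at ωB97M-V/def2-TZVP, a move by -1.5 kcal/mol. In its class, 112 steps computed alike, the same change comes to -1.5 kcal/mol in the median and to between -2.1 kcal/mol and -1.1 kcal/mol in eight of ten: this step lies inside that span. Add the class's median to a barrier at M06-2X/def2-TZVP: in eight of ten or more of these steps the sum lay within 0.6 kcal/mol of the barrier at ωB97M-V/def2-TZVP; on a next step of the class allow for as much. For this step the sum of 9.8 kcal/mol and the median is 8.3 kcal/mol; the barrier at ωB97M-V/def2-TZVP is 8.3 kcal/mol, 0.0 kcal/mol away, within the allowance; without the median the distance is 1.5 kcal/mol. This step belongs to the 112 steps counted.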